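Take the reaction as drawn, `C=CC[N+:2](=[CH2:3])[O-:1].COC(=O)[CH:7]=[CH2:6]>>C=CC[N:2]1[CH2:3][CH2:6][C@H:7](C(=O)OC)[O:1]1`, and begin with what sits on the reacting atoms. As drawn, from left to right, this step is a 1,3-dipolar cycloaddition of a nitrone to an alkene.

On the nitrone, N2 carries the formal positive charge and an allyl group, O1 carries the formal negative charge, and C3 is a methylene end, double-bonded to N2, with two hydrogens and no substituent. What about the partner? C7 bears one hydrogen and the methyl ester group, attached through its carbonyl carbon, while C6 is a methylene end with two hydrogens. So one alkene carbon is substituted and the other is not.

Which atoms meet? Read the labels across the arrow. The C3-C6 bond forms, joining the two methylene ends, and the O1-C7 bond forms, joining the oxygen to the carbon that bears the ester. Which bonds give way? C3-N2 drops to a single bond, and C6-C7 drops to a single bond. N2-O1 is drawn as a single bond on both sides. And the allyl double bond? It lies outside the labelled atoms and stands in the product as drawn.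

The product has a new saturated ring of five atoms, with oxygen and nitrogen side by side and both formal charges gone; N2 now bears the allyl group, and C7, a stereocentre as drawn, keeps the ester. What shape does the calculation find for the saddle point? Endo, with the ester carbonyl s-cis to the C6-C7 double bond, and with the reacting atoms in a ring of five atoms.

Counted from the complex of the two partners: electronic energies, gas phase, geometries from B3LYP-D3(BJ)/def2-SVP throughout. A complex of the two molecules lies 10.3 kcal/mol below them at B3LYP-D3(BJ)/def2-SVP, and the saddle point 0.3 kcal/mol below them: counted from the separated molecules the barrier would be negative, so the barriers here count from the complex. The depth of the complex is no sharp number here: in a double-zeta basis close partners borrow each other's basis functions, and that lowers both the complex and the transition state by a few kcal/mol against the separated molecules. This step's barrier reads 10.0 kcal/mol at B3LYP-D3(BJ)/def2-SVP and 12.2 kcal/mol at B3LYP-D3(BJ)/def2-TZVP, a move by +2.2 kcal/mol. For that change the class's median is +2.5 kcal/mol over 386 steps computed alike; eight of ten lie between +1.7 kcal/mol and +3.1 kcal/mol; this step lies inside that span. For a next step of this class computed alike: add the class's median to the barrier at B3LYP-D3(BJ)/def2-SVP and allow for 0.8 kcal/mol: in eight of ten or more of these steps the sum lay that near the barrier at B3LYP-D3(BJ)/def2-TZVP. For this step the sum is 12.5 kcal/mol and the barrier at B3LYP-D3(BJ)/def2-TZVP 12.2 kcal/mol: 0.3 kcal/mol apart, within the allowance; taken as it is, the barrier at B3LYP-D3(BJ)/def2-SVP misses that at B3LYP-D3(BJ)/def2-TZVP by 2.2 kcal/mol; this step is itself among the 386 steps counted.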